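Let us start with the reaction on the board, `C/[N:2]=[N+:9](\C)[N-:8]C.O=[N+]([O-])[CH:7]=[CH2:4]>>C[N:2]1[N:9](C)[N:8](C)[C@@H:7]([N+](=O)[O-])[CH2:4]1`, and ask what sits on the reacting atoms. Each of the three nitrogens N2, N9 and N8 carries a methyl group. N2 is doubly bonded to the positively charged N9, and N8 bears the negative charge. On the alkene, C7 carries the nitro group and C4 is a methylene end. N2-C4 and N8-C7 form, and a five-membered ring closes.

The step drawn here, read from left to right, is a 1,3-dipolar cycloaddition of an azimine to an alkene.

What should you look for first? From the structures you would expect the nitro group to lower the empty orbital of the alkene a great deal. The three methylated nitrogens should make the dipole electron-rich. The forecaster reasoned that donation from dipole to alkene would dominate, so the climb should be eased. And the end point? The forecaster reasoned that two carbon-nitrogen single bonds would replace two pi bonds and that the charge separation of the dipole would be quenched. It expected lone-pair repulsion among three adjacent nitrogens in the ring to temper the gain.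

Now fix the convention: energies are given in electronic energy at ωB97M-V/def2-TZVP//B3LYP-D3(BJ)/def2-SVP in the gas phase and a barrier is counted from the separated molecules, unless something else is named. This step's numbers are for its exo transition state. How high is the saddle point? The calculation gives a barrier of 11.2 kcal/mol in electronic energy above the separated molecules at ωB97M-V/def2-TZVP//B3LYP-D3(BJ)/def2-SVP in the gas phase. The blind forecast of 9.5 kcal/mol for the barrier in electronic energy above the separated molecules at ωB97M-V/def2-TZVP//B3LYP-D3(BJ)/def2-SVP in the gas phase was 1.7 kcal/mol too low, which counts as a hit.

Now walk with me through the kinds of energy, starting from that bare electronic value. First comes a barrier of 12.8 kcal/mol in electronic energy with zero-point energy above the separated molecules at ωB97M-V/def2-TZVP//B3LYP-D3(BJ)/def2-SVP in the gas phase. Next stands a barrier of 12.2 kcal/mol in enthalpy above the separated molecules at ωB97M-V/def2-TZVP//B3LYP-D3(BJ)/def2-SVP in the gas phase.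

What is the free energy of activation? It is the free-energy difference between the saddle point and its starting point, the quantity that enters a rate expression. Here you get a barrier of 25.8 kcal/mol in free energy (harmonic, 1 atm) above the separated molecules at ωB97M-V/def2-TZVP//B3LYP-D3(BJ)/def2-SVP in the gas phase. Treat the low modes after Grimme and you reach a barrier of 26.2 kcal/mol in free energy (low modes after Grimme, 1 atm) above the separated molecules at ωB97M-V/def2-TZVP//B3LYP-D3(BJ)/def2-SVP in the gas phase. What about the standard state? The harmonic treatment comes to a barrier of 23.9 kcal/mol in free energy (harmonic, 1 M) above the separated molecules at ωB97M-V/def2-TZVP//B3LYP-D3(BJ)/def2-SVP in the gas phase. The Grimme treatment comes to a barrier of 24.3 kcal/mol in free energy (low modes after Grimme, 1 M) above the separated molecules at ωB97M-V/def2-TZVP//B3LYP-D3(BJ)/def2-SVP in the gas phase.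

From where do you count? So far every barrier has stood on the separated molecules. The path also has a minimum at its reactant end, the complex of the two partners. From that complex the calculation finds a barrier of 15.8 kcal/mol in electronic energy above the complex of the two partners at ωB97M-V/def2-TZVP//B3LYP-D3(BJ)/def2-SVP in the gas phase. The free-energy count from the same minimum gives a barrier of 18.9 kcal/mol in free energy (harmonic, 1 atm) above the complex of the two partners at ωB97M-V/def2-TZVP//B3LYP-D3(BJ)/def2-SVP in the gas phase.

Where does the step lead? The step has a reaction energy that comes to -39.2 kcal/mol in electronic energy between the separate, relaxed molecules of the two sides at ωB97M-V/def2-TZVP//B3LYP-D3(BJ)/def2-SVP in the gas phase. The blind forecast of -38.0 kcal/mol for the reaction energy in electronic energy between the separate, relaxed molecules of the two sides at ωB97M-V/def2-TZVP//B3LYP-D3(BJ)/def2-SVP in the gas phase was 1.2 kcal/mol too high, which counts as a hit. The path has a reaction energy that comes to -25.5 kcal/mol in electronic energy between the minima at the two ends of the path at ωB97M-V/def2-TZVP//B3LYP-D3(BJ)/def2-SVP in the gas phase. The same path shows a reaction energy that comes to -20.2 kcal/mol in electronic energy between the minima at the two ends of the path at B3LYP-D3(BJ)/def2-SVP in the gas phase.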